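The step is drawn as `CC(C)C[C:9]1=[CH:3][CH2:5]S[CH2:7]1>>CC(C)C[c:9]1[cH:3][cH:5]s[cH:7]1.[H][H]`. What sits on the reacting atoms? The ring of the reactant has five members: C9, C3, C5, a sulfur atom and C7. C5 and C7 are the two ring carbons joined to the sulfur, and each carries one of the hydrogens that leave: H5 stands on C5, H7 on C7. Next to C7 stands C9, which bears the isobutyl group. Next to C5 stands C3, which bears one hydrogen.

The step drawn here, read from left to right, is a loss of dihydrogen from a five-membered ring (a 1,4-elimination across the ring).

What has to change? H5-C5 and C7-H7 break, and H5-H7 forms: two bonds are lost and one new bond closes. Inside the ring, C5-C3 and C9-C7 gain double-bond character, while C9-C3 drops from a double bond to an aromatic one.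

A barrier quoted for this step means nothing until its level is named, so what has to be known about the structures? The saddle point and the minima on both sides were optimised at B3LYP-D3(BJ)/def2-SVP, and every other level here is a single point on those structures. How high is the barrier at the level of the optimisation? What do the other levels give? And how far apart do those numbers stand?

The level is B3LYP-D3(BJ)/def2-SVP in the gas phase, the energies are given in electronic energy and a barrier is counted from the reactant at its lowest located minimum, unless something else is named. The optimisation's own level gives the step a barrier that comes to 60.4 kcal/mol in electronic energy above the reactant at its lowest located minimum at B3LYP-D3(BJ)/def2-SVP in the gas phase. A sceptic asks at once what another functional and basis set give on the same structures. The first single point returns a barrier that comes to 67.8 kcal/mol in electronic energy above the reactant at its lowest located minimum at M06-2X/6-31G(d)//B3LYP-D3(BJ)/def2-SVP in the gas phase. The second, a change of basis set alone, returns a barrier that comes to 64.7 kcal/mol in electronic energy above the reactant at its lowest located minimum at M06-2X/def2-TZVP//B3LYP-D3(BJ)/def2-SVP in the gas phase. The third, another functional on that same basis set, returns a barrier that comes to 65.5 kcal/mol in electronic energy above the reactant at its lowest located minimum at ωB97X-D/def2-TZVP//B3LYP-D3(BJ)/def2-SVP in the gas phase.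

Now the reaction energies, which need the same check. The optimisation's own level gives a 16.1 kcal/mol reaction energy in electronic energy between the separate, relaxed molecules of the two sides at B3LYP-D3(BJ)/def2-SVP in the gas phase. The first single point returns a 20.0 kcal/mol reaction energy in electronic energy between the separate, relaxed molecules of the two sides at M06-2X/6-31G(d)//B3LYP-D3(BJ)/def2-SVP in the gas phase. The second returns a 14.8 kcal/mol reaction energy in electronic energy between the separate, relaxed molecules of the two sides at M06-2X/def2-TZVP//B3LYP-D3(BJ)/def2-SVP in the gas phase. The third returns a 17.1 kcal/mol reaction energy in electronic energy between the separate, relaxed molecules of the two sides at ωB97X-D/def2-TZVP//B3LYP-D3(BJ)/def2-SVP in the gas phase.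

What remains to be known is the size of each shift in the barrier, level by level. For the first single point, from B3LYP-D3(BJ)/def2-SVP to M06-2X/6-31G(d)//B3LYP-D3(BJ)/def2-SVP the barrier, counted from the reactant at its lowest located minimum, rises by 7.4 kcal/mol; both barriers are in electronic energy in the gas phase. For the second, from B3LYP-D3(BJ)/def2-SVP to M06-2X/def2-TZVP//B3LYP-D3(BJ)/def2-SVP the barrier, counted from the reactant at its lowest located minimum, rises by 4.3 kcal/mol; both barriers are in electronic energy in the gas phase. For the third, from B3LYP-D3(BJ)/def2-SVP to ωB97X-D/def2-TZVP//B3LYP-D3(BJ)/def2-SVP the barrier, counted from the reactant at its lowest located minimum, rises by 5.1 kcal/mol; both barriers are in electronic energy in the gas phase.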